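We stand at the board with one drawing: `O=[S@:2]1[CH2:3][CH:5]=[CH:1][C@H:9](c2ccccc2F)[O:7]1>>O=[S:2]=[O:7].Fc1ccccc1/[CH:9]=[CH:1]\[CH:5]=[CH2:3]`.

The forecaster reasoned that C3-S2 should be long and weak, and that sulfur should be a good leaving group. So the forecaster expected a strong stretch of that bond at the transition state.

As drawn, from left to right, this step is a retro-hetero-Diels-Alder loss of sulfur dioxide from a sultine to a diene.

Let us read the ring as drawn, slowly, atom by atom. It has six atoms: S2, C3, C5, C1, C9 and O7. Sulfur carries a second oxygen outside the ring, C9 carries the fluorophenyl group, and C5 and C1 share the ring's double bond. Going from left to right, C3-S2 and C9-O7 break, C5-C1 drops to a single bond, C3-C5 and C1-C9 rise to double bonds, and O7-S2 rises to a double bond.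

Now back to the forecaster's other bond. The forecaster judged C9-O7 to be shorter and stronger in the reactant. It reasoned that the aromatic ring on C9 should stabilize positive charge as that bond lengthens, so this bond too should be clearly stretched at the transition state. The forecaster argued that cyclic esters of this kind should lose sulfur dioxide on moderate heating. It judged that a very stable small molecule and the gain in entropy should make the step favourable, and it concluded that the transition state should be central. The forecaster concluded with one estimate for the barrier and one distance for each of the two breaking bonds.

Let us now take up the calculation, one question at a time, and begin at sulfur. The calculation takes us from C3-S2 at 1.86 Å at the reactant end of the path to C3-S2 at 2.18 Å at the transition state. The forecast of 2.45 Å for C3-S2 was 0.27 Å too long.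

Now the oxygen side of the ring. Here the optimised structures have C9-O7 at 1.44 Å at the reactant end of the path and C9-O7 at 1.99 Å at the transition state. The forecast of 2.05 Å for C9-O7 was 0.06 Å too long, which counts as a hit.

We have the geometry of the saddle point, so how high does it stand? Unless something else is named, an energy here is an electronic energy at ωB97M-V/def2-TZVP on geometries from B3LYP-D3(BJ)/def2-SVP in the gas phase, and a barrier is counted from the reactant at its lowest located minimum. For this sultine we arrive at a barrier of 27.7 kcal/mol in electronic energy above the reactant at its lowest located minimum at ωB97M-V/def2-TZVP//B3LYP-D3(BJ)/def2-SVP in the gas phase. The blind forecast of 30.0 kcal/mol for the barrier in electronic energy above the reactant at its lowest located minimum at ωB97M-V/def2-TZVP//B3LYP-D3(BJ)/def2-SVP in the gas phase was 2.3 kcal/mol too high.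

What remains is how far the bonds have come at the saddle point. By bond order is meant the Wiberg bond order in the IAO basis, by charge the IAO charge, at B3LYP-D3(BJ)/def2-SVP. For the two breaking bonds we write up a bond order of 0.47 for C3-S2 at the transition state and a bond order of 0.38 for C9-O7. Along the carbon chain of the ring we add a bond order of 1.30 for C3-C5, a bond order of 1.32 for C1-C9 and a bond order of 1.53 for C5-C1. Toward sulfur the board gets a bond order of 1.07 for O7-S2.

Let us also look at the two atoms of the ring that leave as part of sulfur dioxide. The oxygen goes from O7 with a charge of -0.57 e at the reactant end of the path to O7 with a charge of -0.71 e at the transition state. The sulfur goes from S2 with a charge of 1.25 e at the reactant end of the path to S2 with a charge of 1.28 e at the transition state.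

Next we put the bond orders on a common scale. C3-S2 stands at 46% of its change in bond order, and C9-O7 stands at 60% of its change in bond order. On average the two breaking bonds stand at 53% of their change in bond order, and the calculation has a synchronicity of 0.87 at the transition state. Along the path the bonds change in one stage.

Where, then, does the saddle point stand? The blind forecast that the transition state would be central holds: the saddle point is central.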